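`CC/[N:3]=[CH:9]/[C:4](CC)=[N+:1]=[N-:2]`

An ethyl group sits on N3 and a second one on C4, and C9, between them, carries one hydrogen: `CC/[N:3]=[CH:9]/[C:4](CC)=[N+:1]=[N-:2]>>CC[n:3]1[cH:9][c:4](CC)[n:1][n:2]1`.

The step drawn here, read from left to right, is a ring closure of an alpha-diazoimine to a 1,2,3-triazole.

Read the left-hand structure atom by atom and trust only the drawn bonds. N3 is double-bonded to C9, C9 is single-bonded to C4, C4 is double-bonded to N1, and N1 is double-bonded to N2. N1 bears the formal positive charge; N2, at the open end of the chain, bears the formal negative one. N1 and N2 carry no group at all. The chain therefore runs N3, C9, C4, N1, N2, and its two end atoms are N3 and N2.

The right-hand structure holds a five-membered ring. Its members are those same five atoms, with one ethyl group still on N3 and the other still on C4. C9 keeps its hydrogen. The one bond drawn as new is N3-N2, and it closes the ring. No bond is drawn as broken. A drawing holds no energy, though, and the sceptic grants nothing on the strength of one.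

Two conventions come first. Here energies are given in electronic energy at B3LYP-D3(BJ)/def2-SVP in the gas phase and a barrier is counted from the minimum at the reactant end of the path, unless something else is named. In the same way, bond orders are Wiberg bond orders in the IAO basis and charges are IAO charges. Along the path the bonds change in one stage.

How far apart do N3 and N2 stand on the climb, and at what energy? Once 25% of the stretch of the path in which the bonds change lies behind, the electronic energy at B3LYP-D3(BJ)/def2-SVP in the gas phase has come to 7.3 kcal/mol above the minimum at the reactant end of the path; N3-N2 measures 2.35 Å (bond order 0.27).

Where does the transition state lie? The transition state lies at 30% of the stretch of the path in which the bonds change.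

How high is it? The climb to it comes out as a 7.4 kcal/mol barrier at B3LYP-D3(BJ)/def2-SVP in the gas phase, in electronic energy, above the minimum at the reactant end of the path, with a 9.2 kcal/mol barrier at ωB97M-V/def2-TZVP//B3LYP-D3(BJ)/def2-SVP in the gas phase, in electronic energy, above the minimum at the reactant end of the path beside it.

Is the transition state early or late? Judged by how far the bond change has come at the transition state, 20% (under 40% early, over 60% late), the transition state is early; the per cent of the stretch says where it lies on the way, which is another measure.

Where on the path is N3-N2 half changed? N3-N2 is half changed at 62% of the stretch of the path in which the bonds change.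

And what has become of N3-N2 at the close of that stretch? Once 100% of the stretch of the path in which the bonds change lies behind, the electronic energy at B3LYP-D3(BJ)/def2-SVP in the gas phase has come to 17.6 kcal/mol below the minimum at the reactant end of the path; N3-N2 measures 1.41 Å (bond order 1.19).

At 100% of that stretch the path is not yet at its end: the energy there lies 7.5 kcal/mol above the minimum at the product end of the path. The step carries a -25.1 kcal/mol reaction energy at B3LYP-D3(BJ)/def2-SVP in the gas phase, in electronic energy, between the minima at the two ends of the path.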